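`FC(F)(F)[C@@H:7]1[CH:8]=[CH:6][CH:3]=[CH:9]1`

Question: when H7 moves from C7 to the neighbouring ring carbon C9 in five cyclopentadienes that differ only in the group on C7, how high is the barrier for each group, and which quantities change from member to member along with it?

Answer. Start with the structures as drawn. Each reactant is a five-membered carbon ring with two double bonds and one saturated carbon. That saturated carbon is C7, and it bears both the migrating hydrogen H7 and the group that varies. Its two ring neighbours are C8 and C9, each the end of a double bond, and C6 and C3 complete the ring. The trifluoromethyl member shows the whole change: `FC(F)(F)[C@@H:7]1[CH:8]=[CH:6][CH:3]=[CH:9]1>>FC(F)(F)[C:7]1=[CH:8][CH:6]=[CH:3][CH2:9]1`. H7-C7 breaks and H7-C9 forms, and the hydrogen passes between two carbons that are bonded to each other. Around the ring, C7-C8 rises to a double bond and C8-C6 drops to a single bond, while C6-C3 rises to a double bond and C3-C9 drops to a single bond. In the product C9 is the saturated carbon, and C7 keeps its group and has become one end of the pair of double bonds. This list of bonds applies to all five members.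

What differs is the group on C7. It sits directly on the carbon that gives up H7, and that carbon is the direct neighbour of C9, which takes H7 up. The reactants are `FC(F)(F)[CH:7]1[CH:8]=[CH:6][CH:3]=[CH:9]1` for trifluoromethyl, `F[CH:7]1[CH:8]=[CH:6][CH:3]=[CH:9]1` for fluoro, `[CH:6]1=[CH:8][CH:7](c2ccccc2)[CH:9]=[CH:3]1` for phenyl, `CC[CH:7]1[CH:8]=[CH:6][CH:3]=[CH:9]1` for ethyl and `N#C[CH:7]1[CH:8]=[CH:6][CH:3]=[CH:9]1` for cyano. They can be grouped by the atom that is joined to C7. In the fluoro member that atom is a fluorine, and in the other four it is a carbon. The trifluoromethyl and ethyl members attach through a saturated carbon, which bears three fluorines in the one and two hydrogens and a methyl group in the other. The phenyl and cyano members attach through a carbon with multiple bonding of its own, a carbon of the benzene ring or the carbon of the triple bond. In the products of these two, `[CH:6]1=[CH:3][CH2:9][C:7](c2ccccc2)=[CH:8]1` and `N#C[C:7]1=[CH:8][CH:6]=[CH:3][CH2:9]1`, the new double bond at C7 stands one single bond away from the benzene ring or from the triple bond. In their reactants the saturated C7 lies in between. Which of these groupings shows up in the barriers?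

For the energies, barriers are counted from the reactant at its lowest located minimum; unless something else is named they are given in electronic energy, in the gas phase, at ωB97M-V/def2-TZVP//B3LYP-D3(BJ)/def2-SVP. Set side by side, the five members stand in rising order of the barrier in electronic energy above the reactant at its lowest located minimum at ωB97M-V/def2-TZVP//B3LYP-D3(BJ)/def2-SVP in the gas phase: the phenyl member, 24.0 kcal/mol, and the cyano member, 24.7 kcal/mol, and the ethyl member, 24.7 kcal/mol, about the same; the fluoro member, 27.1 kcal/mol, and the trifluoromethyl member, 28.0 kcal/mol, about the same. The calculation gives a range of 4.0 kcal/mol between the lowest and the highest value of the barrier in electronic energy above the reactant at its lowest located minimum at ωB97M-V/def2-TZVP//B3LYP-D3(BJ)/def2-SVP in the gas phase in the series. A second set of energies has a range of 4.4 kcal/mol between the lowest and the highest value of the barrier in electronic energy above the reactant at its lowest located minimum at B3LYP-D3(BJ)/def2-SVP in the gas phase in the series.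

The group sits on C7. What charge does that carbon carry at the transition state? On the bookkeeping, the charges are IAO charges and the bond orders are of Wiberg's kind, in the IAO basis, at B3LYP-D3(BJ)/def2-SVP. The members line up in rising order of the charge on C7 at the transition state: the trifluoromethyl member, -0.12 e, and the cyano member, -0.11 e, about the same; the phenyl member, -0.06 e, and the ethyl member, -0.05 e, about the same; the fluoro member, 0.23 e. Does the charge on C7 at the transition state go along with the barrier?

Among the five members, in three of the five pairs that differ in both, the lower barrier in electronic energy above the reactant at its lowest located minimum at ωB97M-V/def2-TZVP//B3LYP-D3(BJ)/def2-SVP in the gas phase goes with the more negative charge on C7 at the transition state, in the other two with the more positive: the two do not go one way together; in one further pair the barrier differs though that charge does not.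

Next comes the hydrogen in flight and the carbon that receives it. What charges do H7 and C9 carry at the saddle point? The trifluoromethyl member has 0.27 e on H7 at the transition state of the trifluoromethyl member and -0.20 e on C9. With fluorine on C7 the computed charges are 0.24 e on H7 at the transition state of the fluoro member and -0.21 e on C9. The phenyl member shows 0.25 e on H7 at the transition state of the phenyl member beside -0.19 e on C9. In the ethyl member there is 0.24 e on H7 at the transition state of the ethyl member, along with -0.20 e on C9. The cyano member carries 0.27 e on H7 at the transition state of the cyano member and -0.19 e on C9.

Where on the path does the saddle point lie, and how far along are H7-C9, the bond that forms, and H7-C7, the bond that breaks? The transition state is central in all five members. In the trifluoromethyl member, H7-C9 stands at 47% of its change in bond order at the transition state of the trifluoromethyl member and H7-C7 stands at 52% of its change in bond order. H7-C7 and H7-C9 are about equally far along at the transition state of the trifluoromethyl member, and the optimised structure has an H7-C9 distance of 1.32 Å at the transition state of the trifluoromethyl member. In the fluoro member, H7-C9 stands at 45% of its change in bond order at the transition state of the fluoro member, and H7-C7 stands at 50% of its change in bond order. Its saddle point shows an H7-C9 distance of 1.35 Å. For the phenyl member, H7-C9 stands at 44% of its change in bond order at the transition state of the phenyl member and H7-C7 stands at 49% of its change in bond order, and the geometry comes with an H7-C9 distance of 1.34 Å. Turning to the ethyl member, H7-C9 stands at 47% of its change in bond order at the transition state of the ethyl member, and H7-C7 stands at 51% of its change in bond order. H7-C7 and H7-C9 are about equally far along at the transition state of the ethyl member, at an H7-C9 distance of 1.32 Å at the transition state of the ethyl member. In the cyano member, H7-C9 stands at 43% of its change in bond order at the transition state of the cyano member and H7-C7 stands at 49% of its change in bond order. There the hydrogen is found at an H7-C9 distance of 1.34 Å.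

One quantity remains, the energy between the two ends of the path. What does moving the group from a saturated carbon to a double-bond carbon amount to in each member? The trifluoromethyl member comes with a reaction energy of -1.4 kcal/mol in electronic energy between the separate, relaxed molecules of the two sides at ωB97M-V/def2-TZVP//B3LYP-D3(BJ)/def2-SVP in the gas phase for the trifluoromethyl member. With fluorine on C7 the computed value is a reaction energy of -5.3 kcal/mol in electronic energy between the separate, relaxed molecules of the two sides at ωB97M-V/def2-TZVP//B3LYP-D3(BJ)/def2-SVP in the gas phase for the fluoro member. The phenyl member shows a reaction energy of -5.0 kcal/mol in electronic energy between the separate, relaxed molecules of the two sides at ωB97M-V/def2-TZVP//B3LYP-D3(BJ)/def2-SVP in the gas phase for the phenyl member. Next is the ethyl member, with a reaction energy of -3.0 kcal/mol in electronic energy between the separate, relaxed molecules of the two sides at ωB97M-V/def2-TZVP//B3LYP-D3(BJ)/def2-SVP in the gas phase for the ethyl member. For the cyano member the result is a reaction energy of -6.1 kcal/mol in electronic energy between the separate, relaxed molecules of the two sides at ωB97M-V/def2-TZVP//B3LYP-D3(BJ)/def2-SVP in the gas phase for the cyano member.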